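Which bonds have to be made and broken in `C[B:5](C)[C:1](C)(C)[C:2](C1CC1)=[O:8]>>C[B:5](C)[O:8][C:2](C1CC1)=[C:1](C)C`? B5-O8 forms and B5-C1 breaks. In the same step, C2-O8 drops to a single bond and C1-C2 rises to a double bond. Everything else in the drawing stays in place: boron keeps its two methyl groups, C1 keeps its two methyl groups, and the three-membered ring on C2 is drawn intact on both sides. The step drawn here, read from left to right, is a 1,3-shift of boron from carbon to oxygen in an alpha-boryl ketone.

What can the drawing leave open? How high is the saddle point between these two structures, and how far does that height depend on the level of theory? Before trusting any number, a sceptic has to know where the structures came from. The saddle point and the minima on both sides were optimised at B3LYP-D3(BJ)/def2-SVP in the gas phase, and every other level here is a single point on those geometries. Energies are given in electronic energy at B3LYP-D3(BJ)/def2-SVP in the gas phase and a barrier is counted from the reactant at its lowest located minimum, unless something else is named.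

What does a change of level do to the barrier? Take the levels one at a time, and ask of each how far the number shifts and which way. From B3LYP-D3(BJ)/def2-SVP to B3LYP/6-31G(d)//B3LYP-D3(BJ)/def2-SVP the barrier, counted from the reactant at its lowest located minimum, moves by 0.7 kcal/mol: the two values count as about the same; both barriers are in electronic energy in the gas phase. What about another functional on that same basis set? From B3LYP-D3(BJ)/def2-SVP to M06-2X/6-31G(d)//B3LYP-D3(BJ)/def2-SVP the barrier, counted from the reactant at its lowest located minimum, falls by 3.1 kcal/mol; both barriers are in electronic energy in the gas phase. And a third functional, on another basis set? From B3LYP-D3(BJ)/def2-SVP to PBE0-D3(BJ)/def2-TZVP//B3LYP-D3(BJ)/def2-SVP the barrier, counted from the reactant at its lowest located minimum, falls by 1.7 kcal/mol; both barriers are in electronic energy in the gas phase. Two levels remain, one functional on two basis sets. From B3LYP-D3(BJ)/def2-SVP to ωB97X-D/6-311+G(d,p)//B3LYP-D3(BJ)/def2-SVP the barrier, counted from the reactant at its lowest located minimum, rises by 2.7 kcal/mol; both barriers are in electronic energy in the gas phase. From B3LYP-D3(BJ)/def2-SVP to ωB97X-D/def2-TZVP//B3LYP-D3(BJ)/def2-SVP the barrier, counted from the reactant at its lowest located minimum, rises by 1.1 kcal/mol; both barriers are in electronic energy in the gas phase.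

Shifts alone leave one thing unknown: how high is the barrier itself at each of these levels? Level after level on the same structures (the saddle point and the minima on both sides, from B3LYP-D3(BJ)/def2-SVP), the barrier in electronic energy above the reactant at its lowest located minimum in the gas phase reads 9.2 kcal/mol at B3LYP-D3(BJ)/def2-SVP, 8.5 kcal/mol at B3LYP/6-31G(d), 6.1 kcal/mol at M06-2X/6-31G(d), 7.5 kcal/mol at PBE0-D3(BJ)/def2-TZVP, 11.9 kcal/mol at ωB97X-D/6-311+G(d,p) and 10.3 kcal/mol at ωB97X-D/def2-TZVP.

The same doubt applies to the far end of the path. How much energy separates the reactant, with boron on C1, from the product, with boron on O8? The calculation arrives at a -21.2 kcal/mol reaction energy in electronic energy between the reactant and the product, each at its lowest located minimum at B3LYP-D3(BJ)/def2-SVP in the gas phase. Taking the levels in the same order, the next two entries are a -22.5 kcal/mol reaction energy in electronic energy between the reactant and the product, each at its lowest located minimum at B3LYP/6-31G(d)//B3LYP-D3(BJ)/def2-SVP in the gas phase and a -20.9 kcal/mol reaction energy in electronic energy between the reactant and the product, each at its lowest located minimum at M06-2X/6-31G(d)//B3LYP-D3(BJ)/def2-SVP in the gas phase. Then come a -19.0 kcal/mol reaction energy in electronic energy between the reactant and the product, each at its lowest located minimum at PBE0-D3(BJ)/def2-TZVP//B3LYP-D3(BJ)/def2-SVP in the gas phase and a -15.7 kcal/mol reaction energy in electronic energy between the reactant and the product, each at its lowest located minimum at ωB97X-D/6-311+G(d,p)//B3LYP-D3(BJ)/def2-SVP in the gas phase. The last entry is a -17.7 kcal/mol reaction energy in electronic energy between the reactant and the product, each at its lowest located minimum at ωB97X-D/def2-TZVP//B3LYP-D3(BJ)/def2-SVP in the gas phase.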